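On the nitrile sulfide `FC(F)(F)[C:7]#[N+:4][S-:2]`, a trifluoromethyl group sits on C7, the carbon end of the chain of C7, N4 and S2, and the formal charges stand as plus on N4 and minus on the terminal S2. On the aldehyde `[O:3]=[CH:9]c1cccs1`, the carbonyl carbon C9 carries one hydrogen and a thiophene ring, joined through the ring carbon next to the ring sulfur, and O3 is the carbonyl oxygen. The reaction as drawn is `FC(F)(F)[C:7]#[N+:4][S-:2].c1csc([CH:9]=[O:3])c1>>FC(F)(F)[C:7]1=[N:4][S:2][O:3][C@H:9]1c1cccs1`. The step drawn here, read from left to right, is a 1,3-dipolar cycloaddition of a nitrile sulfide to a carbonyl group. This way round is one of two ways in which these two partners could add; calculation alone does not settle which way such partners take in an experiment. Two bonds form: C7-C9 joins the carbon end of the nitrile sulfide to the carbonyl carbon, and S2-O3 joins its sulfur end to the carbonyl oxygen. C9-O3 drops to a single bond. C7-N4 is drawn triple in the reactant and double in the product. The product is a neutral five-membered ring of C7, N4, S2, O3 and C9, with no formal charges in the drawing. C9 is a stereocentre there, drawn with one configuration, and its four substituents are hydrogen, the thiophene ring, O3 and C7. The structures are the gas-phase ones throughout, and a solvent model is laid on them in single-point calculations; barriers are told in electronic energy, at B3LYP-D3(BJ)/def2-SVP; every barrier is taken from the separated molecules. In the gas phase this step's barrier is 9.9 kcal/mol; in a conductor-like polarizable continuum model of acetonitrile it is 12.2 kcal/mol, and the shift is +2.3 kcal/mol. Across the 49 steps counted in this class, the shifts centre on a median of +3.8 kcal/mol, with eight of ten inside +2.1 kcal/mol to +5.4 kcal/mol; this step, itself not counted, lies within that span; this step carries the note above, and most steps with such a note were left out of such counts. Turning to a further step of this class, add 3.8 kcal/mol to the value in the gas phase, and the result estimates that step's barrier in the conductor-like model of acetonitrile; that estimate has a margin of 1.7 kcal/mol, the span's greatest distance from the median; what the margin covers is the shift's spread among the counted steps, not a model's error. On the present step 9.9 kcal/mol plus 3.8 kcal/mol comes out at 13.7 kcal/mol, and the calculation in the conductor-like model of acetonitrile has 12.2 kcal/mol; the two lie 1.5 kcal/mol apart, inside the margin; had nothing been added, 2.3 kcal/mol would lie between the two.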